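`CC[C+]([CH:4]=[CH2:8])/[CH:2]=[CH:7]/Cl`

Student: How does this chlorinated cation close its ring, and what does the calculation say about the climb on the way?

Tutor: Let us start with the bonds that have to be made and broken. C8 and C7 have to join, so C8-C7 is the new bond. C8-C4 drops to a single bond, and C2-C7 drops to a single bond. Nothing is cut outright in the drawing: both of those atom pairs stay bonded. Here is the step as drawn, with the reacting atoms labelled: `CC[C+]([CH:4]=[CH2:8])/[CH:2]=[CH:7]/Cl>>CCC1=[CH:2][C@@H:7](Cl)[CH2:8][CH+:4]1`.

Read the left side with me. The central carbon, which has no label, carries the formal positive charge and an ethyl group. One arm runs from it to C4, and C4 is doubly bonded to the methylene end C8. The other arm runs to C2, and C2 is doubly bonded to C7, which holds the chlorine. Now the right side. The central carbon keeps its ethyl group, and it is doubly bonded to C2 and singly bonded to C4. C4 now carries the formal positive charge. C7 keeps its chlorine, is joined to C8 and is drawn as a stereocentre. The product as drawn has a five-membered ring.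

As drawn, from left to right, this step is a 4 pi electrocyclic ring closure of a pentadienyl cation.

We need two conventions for the walk along the path. Barriers are counted from the minimum at the reactant end of the path; unless something else is named they are given in electronic energy, in the gas phase, at B3LYP-D3(BJ)/def2-SVP. The bond orders are of Wiberg's kind, in the IAO basis and the charges are IAO charges.

Begin with the pair that has to join, C8 and C7: at 50% of the stretch of the path in which the bonds change the electronic energy at B3LYP-D3(BJ)/def2-SVP in the gas phase is 11.5 kcal/mol above the minimum at the reactant end of the path, with C8-C7 at 2.17 Å (bond order 0.36).

Where does the transition state lie? The transition state comes at 55% of the stretch of the path in which the bonds change.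

How high is the climb to that point? The calculation gives a barrier in electronic energy above the minimum at the reactant end of the path at B3LYP-D3(BJ)/def2-SVP in the gas phase that comes to 11.8 kcal/mol. Beside it stands a barrier in electronic energy above the minimum at the reactant end of the path at ωB97M-V/def2-TZVP//B3LYP-D3(BJ)/def2-SVP in the gas phase that comes to 9.7 kcal/mol.

How far has the bond change come at the transition state? Judged by how far the bond change has come at the transition state, 41% (under 40% early, over 60% late), the transition state is central; the per cent of the stretch says where it lies on the way, which is another measure.

Where does C8-C7 reach the midpoint of its own change? C8-C7 reaches half of its change at 61% of the stretch of the path in which the bonds change. The path runs in one stage.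

Return now to C8 and C7, the pair we began with: at 97% of the stretch of the path in which the bonds change the electronic energy at B3LYP-D3(BJ)/def2-SVP in the gas phase is 1.7 kcal/mol below the minimum at the reactant end of the path, with C8-C7 at 1.57 Å (bond order 0.93). Note that the point at 97% of that stretch is not the path's end: its energy stands 3.9 kcal/mol above the minimum at the product end of the path. For the step as a whole, the calculation finds a reaction energy in electronic energy between the minima at the two ends of the path at B3LYP-D3(BJ)/def2-SVP in the gas phase that comes to -5.6 kcal/mol.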